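Take nothing on trust; begin with what is drawn. The azide `N#CC[N:1]=[N+:9]=[N-:2]` carries a cyanomethyl group on N1, the nitrogen at one end of the chain of three. N9 in the middle bears the formal positive charge, and N2 at the other end bears the formal negative charge and has no substituent. The alkene `CCC[CH:8]=[CH2:5]` has a methylene end, C5, and an inner carbon, C8, which holds the propyl chain. The product `CCC[C@@H:8]1[N:2]=[N:9][N:1](CC#N)[CH2:5]1` is a ring of five atoms, in which C8 has become a stereocentre and the cyanomethyl group still sits on N1.

Which bonds have to change to get there? N1-C5 forms and N2-C8 forms. C5-C8 drops to a single bond, and N1-N9 drops to a single bond. The substituted nitrogen is thus joined to the unsubstituted carbon, and the bare nitrogen to the carbon with the propyl chain. At the transition state the reacting atoms form a ring of five atoms.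

That much the drawings give, and they stop there. Three questions stay open. How many stages does the path have? Where on it does the transition state lie? How high is the barrier?

Before any figure is accepted, its meaning has to be fixed. For the bonds, bond orders are Wiberg bond orders in the IAO basis and charges are IAO charges. For the energies, what follows is electronic energy at B3LYP-D3(BJ)/def2-SVP in the gas phase wherever nothing else is named, with each barrier counted from the complex of the two partners.

The place to start is the reactant end of the path, and the things to look at are the two gaps between nitrogen and carbon. In the calculation, 3% into the stretch of the path in which the bonds change, the electronic energy at B3LYP-D3(BJ)/def2-SVP in the gas phase stands at 9.2 kcal/mol above the complex of the two partners; N1-C5 is 2.55 Å long (bond order 0.06), N2-C8 is 2.57 Å long (0.06).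

Now the number of stages, which decides whether one summit or several must be looked for. According to the computed path, the path has a single stage.

With that settled, the summit has to be located. On the computed profile, the transition state comes at 41% of the stretch of the path in which the bonds change. A position alone says nothing of the state of the bonds there, and for that there is a separate verdict: judged by how far the bond changes have come, the transition state is early.

What can be said of each new bond taken by itself? For the bond to the methylene end, N1-C5 reaches half of its change at 55% of the stretch of the path in which the bonds change. For the bond to the carbon with the propyl chain, N2-C8 reaches half of its change at 53% of that stretch.

How high is the summit? The optimised saddle point has a barrier of 16.9 kcal/mol in electronic energy above the complex of the two partners at B3LYP-D3(BJ)/def2-SVP in the gas phase. One method is one witness, and a sceptic asks for another on the same geometry. The single-point energy there yields a barrier of 21.4 kcal/mol in electronic energy above the complex of the two partners at ωB97M-V/def2-TZVP//B3LYP-D3(BJ)/def2-SVP in the gas phase.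

What remains is the product end. The same two distances are to be read again, along with the energy that goes with them. There, 98% into the stretch of the path in which the bonds change, the electronic energy at B3LYP-D3(BJ)/def2-SVP in the gas phase stands at 17.8 kcal/mol below the complex of the two partners; N1-C5 is 1.58 Å long (bond order 0.92), N2-C8 is 1.60 Å long (0.91).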